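`C[C:7](N)=[O:4].C[C:5]1([NH2:3])C[CH2:9]1`

The bonds to be made are C9-C7 and H3-O4, and the bonds to be broken are C5-C9 and N3-H3, in the reaction drawn as `C[C:7](N)=[O:4].C[C:5]1([NH2:3])C[CH2:9]1>>[H]/[N:3]=[C:5](/C)C[CH2:9][C:7](C)(N)[OH:4]`.

This step is classed by the bonds that change in it: a carbon-carbon bond forms, a hydrogen-oxygen bond forms, a carbon-carbon bond breaks, a hydrogen-nitrogen bond breaks, a carbon-nitrogen single bond becomes a double bond and a carbon-oxygen double bond becomes a single bond; the other members are steps that start from two molecules, taken from a public data set and computed anew, that share this pattern. Membership goes by the changing bonds and by which of them share an atom, not by what else the molecules bear; the largest member has 10 non-hydrogen atoms.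

What are the two molecules? One is acetamide: C7 carries a methyl group and an amino group and is doubly bonded to O4. The other is a cyclopropane, a ring of three carbon atoms: C5, C9 and one unlabelled methylene carbon. C5 bears a methyl group and the amino nitrogen N3, and N3 holds H3 and one further hydrogen. C9 is a methylene carbon with two hydrogens.

What happens at the carbon atoms? C5-C9 breaks and the cyclopropane ring opens. C9-C7 forms, a new bond from the methylene end C9 to the amide carbon C7.

What happens at the hydrogen and the two heteroatoms? N3-H3 breaks and H3-O4 forms in the same step. C5-N3 rises to a double bond, and C7-O4 drops to a single bond. At the transition state the reacting atoms C5, N3, H3, O4, C7 and C9 form a ring of six atoms.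

What is new in the product? It is an open chain in which C5 bears a double bond to N3, and N3 bears one hydrogen. C7 now bears C9, its methyl group, its amino group and a hydroxyl group made of O4 and the former H3.

One level throughout, B3LYP-D3(BJ)/def2-SVP, geometries and harmonic frequencies included; 298.15 K, ideal gases at 1 atm each; in this class two molecules meet at the saddle point; each barrier is taken from the separated molecules. To reach a free energy of activation the electronic barrier is corrected for zero-point energy, for thermal enthalpy and, through minus the temperature times its change, for entropy. In free energy the barrier of this step reads 55.3 kcal/mol, in electronic energy 43.7 kcal/mol: they differ by the correction, +11.6 kcal/mol. Taken alone the entropy term amounts to +13.9 kcal/mol; joining two freely moving molecules into one unit at the saddle point trades translation and rotation for vibration. Among 92 steps of this class the correction runs from +9.6 kcal/mol to +12.6 kcal/mol in four cases of five, with +11.3 kcal/mol as its median; the step told here lies inside that range. For a further step of the class: its electronic barrier plus 11.3 kcal/mol, margin 1.7 kcal/mol: enough in at least four of five counted steps. Here: 43.7 kcal/mol plus 11.3 kcal/mol makes 55.0 kcal/mol, against 55.3 kcal/mol computed: 0.3 kcal/mol apart, inside the margin. On the same geometries the more reliable ωB97M-V/def2-TZVP gives this step an electronic barrier of 52.3 kcal/mol.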